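The methyl member is drawn as `C[C@@H]1C[C@:2]2(C)[N:9]=[N:3][C@H:8]1[N:1]=[N:5]2>>C[C@@H]1C[C:2](C)=[N:9][N:3]=[CH:8]1.[N:1]#[N:5]`, and the methylcarbamoyl member as `CNC(=O)[C@H]1C[C@@:2]2(C)[N:9]=[N:3][C@@H:8]1[N:1]=[N:5]2>>CNC(=O)[C@H]1C[C:2](C)=[N:9][N:3]=[CH:8]1.[N:1]#[N:5]`.

The pair shown is made of two reactions of a single class: each time, from left to right as drawn, a retro-Diels-Alder loss of dinitrogen from the bridged adduct of an azine and an alkene or allene.

The single change between the two structures is one group: the methyl member carries a methyl group where the methylcarbamoyl member carries a methylcarbamoyl group, attached through its carbonyl carbon. In each member, the left-hand side is one bicyclic molecule. Its bridgehead atoms C2 and C8 are linked in three ways: through N9 and N3, through N5 and N1, and through two ring carbons, a methylene carbon bonded to C2 and the group-bearing carbon bonded to C8. The right-hand side of each member holds two molecules: a six-membered ring with two neighbouring nitrogen atoms, and dinitrogen. In both members, C2-N5 and N1-C8 are lost. C2-N9 and C8-N3 each rise to a double bond, N3-N9 drops to a single bond, and N5-N1 rises to a triple bond. The changed group stands on the ring carbon bonded to C8, on the left-hand side and on the right-hand side alike. It therefore sits next to an atom whose bonds change, and on neither side on such an atom.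

The four numbers rest on the structures optimised at B3LYP-D3(BJ)/def2-SVP; one definition serves both members: right-hand side less left-hand side, taken between the separate, relaxed molecules of the two sides; the reaction energies compared are electronic ones, for the gas phase; a difference of 1.0 kcal/mol or less is too close to call; above that, the lower reaction energy is the more negative or less positive one.

For the reaction energy at B3LYP/def2-SVP the calculation returns -37.7 kcal/mol for the methyl member and -38.3 kcal/mol for the methylcarbamoyl member; the two differ by 0.6 kcal/mol: too close to call.

The methyl member's reaction energy at B3LYP-D3(BJ)/def2-SVP amounts to -32.2 kcal/mol, the methylcarbamoyl member's to -33.4 kcal/mol: a difference of 1.2 kcal/mol, and the methylcarbamoyl member lies lower.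

Subtracting the methyl member's reaction energy from the methylcarbamoyl member's gives the energy of a formal exchange: the methylcarbamoyl member's reaction forwards, the methyl member's backwards.

Between B3LYP/def2-SVP and B3LYP-D3(BJ)/def2-SVP the shifts in reaction energy are +5.5 kcal/mol for the methyl member, +4.9 kcal/mol for the methylcarbamoyl member; the difference between the two changes by 0.6 kcal/mol, from -0.6 kcal/mol to -1.2 kcal/mol.

From 385 reactions of this class 416 pairs were formed and counted: a reaction energy shifts by 5.3 kcal/mol in the median, a difference by 0.3 kcal/mol (sizes only); eight in ten differences change by 0.6 kcal/mol at most; ranking is possible at B3LYP/def2-SVP for 199 pairs: at B3LYP-D3(BJ)/def2-SVP the ranking comes out the same in 170, opposite in none, too close to call in 29; this pair is one of the pairs counted for the class.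

If a further pair from the class is to be judged, take the difference at B3LYP-D3(BJ)/def2-SVP to be its value at B3LYP/def2-SVP: within 0.6 kcal/mol of that value eight times out of ten; of the 199 ranked pairs the ranking survives in 170; one reaction energy alone shifts by 5.3 kcal/mol in the median, at least double the 0.3 kcal/mol of a difference; agreement between the two settings is counted; the accuracy of either level is a separate matter.

Carried over unchanged, this pair's difference would be off by 0.6 kcal/mol, within the 0.6 kcal/mol allowed; and a ranking is possible at B3LYP-D3(BJ)/def2-SVP (the methylcarbamoyl member lower) but not at B3LYP/def2-SVP.

How often such an estimate holds was counted on some computed cases of the class; for further cases it may hold less often.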